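To get from one side to the other of `C/[CH:7]=[CH:3]\N[N:4](C)[C:6](=O)O>>C[C@@H:7]([C:6](=O)O)[C@@H:3]1N[N:4]1C`, C6-C7 and N4-C3 have to be made and N4-C6 has to be broken: what kind of step is this, and what does each atom carry?

A class here gathers steps in which the same bonds change; in this step a carbon-carbon bond forms, a carbon-nitrogen bond forms, a carbon-nitrogen bond breaks and a carbon-carbon double bond becomes a single bond; its fellow members are steps that start from one molecule, from two public data sets, recomputed here. In the steps of one class the same bonds change and the same ones share an atom; the members have at most 10 non-hydrogen atoms.

Take the reactant, a carbamic acid, as one open chain. C7 carries a methyl group and one hydrogen and is double bonded to C3. C3 carries one hydrogen and a nitrogen with one hydrogen of its own, and that nitrogen is bonded to N4. N4 bears a methyl group and C6, the carbon of the acid group, with its carbonyl oxygen and its hydroxyl group. As drawn, the methyl group on C7 and the nitrogen on C3 stand cis across the double bond. C3-C7 drops to a single bond in the same step. At the saddle point the reacting atoms C3, C7, C6 and N4 form a ring of four atoms. The product is a diaziridine, with a new three-membered ring made of C3, N4 and the nitrogen between them. C3 now bears that ring, one hydrogen and C7, while C7 bears the methyl group, one hydrogen and the acid group through C6. Both carbons are stereocentres as drawn.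

Electronic energies in the gas phase, barriers from the minimum at the reactant end of the path; both levels on geometries from B3LYP-D3(BJ)/def2-SVP. Between B3LYP/def2-SVP and B3LYP-D3(BJ)/def2-SVP this step's barrier moves by -1.6 kcal/mol: from 79.2 kcal/mol to 77.6 kcal/mol. Eight of ten of the 182 steps of its class computed alike show a move between -1.8 kcal/mol and +0.2 kcal/mol, with a median of -0.7 kcal/mol: this step lies inside that span. Here the allowance outweighs the class's median move, -0.7 kcal/mol; what carries over to a next step computed alike is the barrier at B3LYP/def2-SVP plus the class's median, with an allowance of 1.1 kcal/mol, as an estimate of the barrier at B3LYP-D3(BJ)/def2-SVP: eight of ten or more of the counted steps lay inside. If nothing is added, this step's barrier at B3LYP/def2-SVP is 1.6 kcal/mol off the one at B3LYP-D3(BJ)/def2-SVP; the class's median added gives a sum of 78.5 kcal/mol, 0.9 kcal/mol away: within the allowance. This step belongs to the 182 steps counted.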